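Which bonds have to be made and which have to lose order in the step `Fc1c(F)c(F)c([C:4]#[N+:6][S-:7])c(F)c1F.CS[CH:1]=[CH2:3]>>CS[C@@H:1]1[C:4](c2c(F)c(F)c(F)c(F)c2F)=[N:6][S:7][CH2:3]1`, and what barrier does the calculation find for it? The step drawn here, read from left to right, is a 1,3-dipolar cycloaddition of a nitrile sulfide to an alkene.

Two bonds form, C4-C1 and S7-C3, and no bond breaks as drawn. C1-C3 drops to a single bond. C4-N6, drawn as a triple bond in the nitrile sulfide, is drawn as a double bond in the product.

The nitrile sulfide is an unbranched chain of three atoms, C4, N6 and S7, with a positive formal charge on N6 and a negative formal charge on S7. C4 carries a pentafluorophenyl group: a benzene ring joined to C4 by a single bond, whose five other ring carbons each bear a fluorine. The alkene is methyl vinyl sulfide. Its double bond joins C1 and C3. C1 carries one hydrogen and a methylthio group, whose sulfur links C1 to a methyl group. C3 is a methylene end with two hydrogens.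

The pairing as drawn joins the carbon end of the chain, C4, to the sulfur-bearing alkene carbon C1, and the sulfur end of the chain, S7, to the methylene end C3. N6 is the middle atom of the chain and gains no bond to either alkene carbon.

The product is a neutral five-membered ring made of C1, C4, N6, S7 and C3. C4 keeps the pentafluorophenyl group, S7 now bears two single bonds, C3 is a ring methylene, and C1, a stereocentre as drawn, keeps the methylthio group and its hydrogen.

Geometries from B3LYP-D3(BJ)/def2-SVP; on them electronic energies in the gas phase, barriers from the separated molecules. This step's barrier reads 10.9 kcal/mol at M06-2X/def2-TZVP and 8.3 kcal/mol at ωB97M-V/def2-TZVP, a move by -2.6 kcal/mol. Eight of ten of the 453 steps of its class computed alike show a move between -2.0 kcal/mol and -0.9 kcal/mol, with a median of -1.4 kcal/mol: this step lies under the lower end of that span. A next step of this class computed alike: its barrier at M06-2X/def2-TZVP plus the class's median, give or take 0.6 kcal/mol, is what to expect at ωB97M-V/def2-TZVP: it held in eight of ten or more of these steps. Tried on this step: 9.5 kcal/mol expected, 8.3 kcal/mol found at ωB97M-V/def2-TZVP: off by 1.2 kcal/mol, outside the allowance.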